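`[cH:10]1ncn[c:8](-[c:11]2occ[cH:4]2)[c:9]1-[c:2]1[c:1](C([F:3])(F)F)ccc[cH:7]1`
`[nH:19]1[c:12](-[c:13]2[cH:15]cc(F)c[c:14]2[F:22])[c:17](cc1-c1ccccc1)-[c:20]1[cH:16]cncc1`

We draw a benzene ring first and bond its C2 to C9 of a pyrimidine ring; that single bond is our axis in molecule A, `[cH:10]1ncn[c:8](-[c:11]2occ[cH:4]2)[c:9]1-[c:2]1[c:1](C([F:3])(F)F)ccc[cH:7]1`, and a furan ring hangs from C8 through its C11. Beside it we draw a pyrrole ring, whose C12 carries a fluorinated benzene ring through C13, in molecule B, `[nH:19]1[c:12](-[c:13]2[cH:15]cc(F)c[c:14]2[F:22])[c:17](cc1-c1ccccc1)-[c:20]1[cH:16]cncc1`; its C17 holds a pyridine ring through C20, and a phenyl ring sits on the other carbon bonded to N19. A neural network potential named OrbMol v2 provided both geometries and energies. Each axis is a single bond between two aromatic rings, with a further aromatic ring one atom away. What differs is the pairing: molecule A sets a six-membered ring against a six-membered ring, molecule B a five-membered ring against a six-membered ring. The pyrimidine nitrogens also stay away from the axis, whereas the pyrrole nitrogen stands beside it. In each the step is a biaryl-type turn through the plane. Of the four atoms beside the axis of molecule A, C7 bears a hydrogen, C1 bears a trifluoromethyl group, C10 bears a hydrogen and C8 bears an aryl ring. Next to the axis of molecule B, N19 bears a hydrogen, C17 bears an aryl ring, C15 bears a hydrogen and C14 bears a fluorine. Which edges meet when molecule A reaches the top of its turn? At the transition state C1 of molecule A faces C10 and C7 faces C8. At the saddle point the twist about C2-C9 of molecule A comes to 5°; it is about 90° at the start and about 80° at the end. What does the trifluoromethyl group touch on its way past? On the edge where C1 of molecule A faces C10, the closest contact at the transition state is F3···H10 at 2.04 Å. At the saddle point, where C7 of molecule A meets C8, H7···C11 is down to 2.12 Å. The furan ring has its own axis to use. C8-C11 of molecule A turns as well on the way. Now we put energies on the board. Barriers count from the starting form, in gas-phase electronic energy. We write down a barrier of 20.7 kcal/mol for molecule A and 19.2 kcal/mol for the reverse step of molecule A. One starting conformer of each molecule was followed. The end of molecule A lies 1.5 kcal/mol above the start. That completes the first column. The potential was trained to match ωB97M-V with def2-TZVPD. Now for the second column, with the pyrrole as the hub. In the flat form of molecule B C17 lines up with C15, and N19 with C14. The twist about C12-C13 of molecule B moves from about 40° through 1° in the transition structure to about 40°. Where C17 of molecule B passes C15, the nearest approach is C20···H15 at 2.38 Å. At the saddle point, where N19 of molecule B meets C14, H19···F22 is down to 1.98 Å. The pyridine ring behaves as the furan ring did in the first column. C17-C20 of molecule B turns as well on the way. Each molecule has one computed transition state here, and others may exist. We ask what this crossing costs, and the board gives a climb of 2.6 kcal/mol to the saddle point for molecule B. The end minus the start of molecule B is 0.2 kcal/mol, too little to call one the lower. We take the difference. Molecule B passes over a barrier 18.1 kcal/mol lower than that of molecule A. The phenyl ring on the pyrrole and the fluorine away from C14 appear in molecule B alone, the trifluoromethyl group and the furan ring in molecule A alone. These molecules differ in more than the groups beside the axis.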